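Notes to self on one ring closure, read from the drawing. The step: `COC(OC)[C:8](=[CH2:7])[CH-:1][N+:6]#[C:9]C>>COC(OC)[C:8]1=[CH:1][N:6]=[C:9](C)[CH2:7]1`. On the left, C9 carries a methyl group and sits at one end of the triple bond to N6, and N6 has the formal plus charge. N6 is joined on its other side to C1, which has one hydrogen and the formal minus charge. C1 is joined to C8. C8 carries a carbon with two methoxy groups and one hydrogen, the acetal carbon, and it shares a double bond with C7. C7 is a methylene end with two hydrogens. So the chain runs C9, N6, C1, C8, C7, with the methyl-bearing carbon at one end and the methylene carbon at the other.

The step drawn here, read from left to right, is a 1,5-electrocyclisation of a C-vinyl nitrile ylide.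

Now compare the two sides of the drawing. The right side holds a five-membered ring with one nitrogen in it. The one bond drawn as new is C9-C7, and it links the two ends of the chain. C9-N6 goes from triple to double in the drawing. C8-C7 drops to a single bond. C1-C8 rises to a double bond. The methyl group stays on C9, the acetal carbon stays on C8, and C7 keeps both hydrogens as the methylene of the ring. Still open: the height of the barrier, where the transition state lies, and how far the bond change has come there.

The level is B3LYP-D3(BJ)/def2-SVP in the gas phase and the energies are given in electronic energy, unless something else is named; a barrier is counted from the minimum at the reactant end of the path. By bond order is meant the Wiberg bond order in the IAO basis.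

Now follow C9 and C7 along the path. In the calculation, at 3% of the stretch of the path in which the bonds change the electronic energy at B3LYP-D3(BJ)/def2-SVP in the gas phase is 9.5 kcal/mol above the minimum at the reactant end of the path, with C9-C7 at 2.74 Å (bond order 0.14).

Where does the transition state lie? The transition state comes at 32% of the stretch of the path in which the bonds change. What do C9 and C7 look like at that spot? At 32% of the stretch of the path in which the bonds change the electronic energy at B3LYP-D3(BJ)/def2-SVP in the gas phase is 13.1 kcal/mol above the minimum at the reactant end of the path, with C9-C7 at 2.42 Å (bond order 0.32).

How high is the barrier? The calculation finds a barrier in electronic energy above the minimum at the reactant end of the path at B3LYP-D3(BJ)/def2-SVP in the gas phase that comes to 13.1 kcal/mol. Beside it stands a barrier in electronic energy above the minimum at the reactant end of the path at ωB97M-V/def2-TZVP//B3LYP-D3(BJ)/def2-SVP in the gas phase that comes to 10.1 kcal/mol.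

How far has the bond change come at the transition state? Judged by how far the bond change has come at the transition state, 26% (under 40% early, over 60% late), the transition state is early; the per cent of the stretch says where it lies on the way, which is another measure. The path runs in one stage.

Where along the stretch does C9-C7 reach the middle of its change? C9-C7 is half changed at 51% of the stretch of the path in which the bonds change.

Then C9-C7 again. In the optimised path, at 100% of the stretch of the path in which the bonds change the electronic energy at B3LYP-D3(BJ)/def2-SVP in the gas phase is 27.2 kcal/mol below the minimum at the reactant end of the path, with C9-C7 at 1.64 Å (bond order 0.96).

At 100% of that stretch the path is not yet at its end: the energy there lies 13.9 kcal/mol above the minimum at the product end of the path. The calculation gives a reaction energy of -41.1 kcal/mol in electronic energy between the minima at the two ends of the path at B3LYP-D3(BJ)/def2-SVP in the gas phase. B3LYP-D3(BJ)/def2-SVP puts this step's reaction energy too high: on the same geometries ωB97M-V/def2-TZVP gives -50.1 kcal/mol.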